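`CC[C:6]1=[C:1]([NH2:7])[CH2:3]1`

Let us put the bonds on the board by their labels. C3-C1 breaks; it is the one bond that is cut. Around it, as drawn, C3-C6 rises to a double bond, C1-C6 drops to a single bond, and C1-N7 gains double-bond character. Nothing new is formed between atoms that were apart.

Now the structures. We begin with `CC[C:6]1=[C:1]([NH2:7])[CH2:3]1`, a ring of three carbons. C6 carries the ethyl group, C1 carries the amino group with N7, and C3 is the methylene corner. The double bond of the ring lies between C6 and C1. We finish at `CC[C:6]([C-:1]=[NH2+:7])=[CH2:3]`, an open chain. There C3 is a terminal methylene carbon on C6, C1 is drawn with a negative formal charge, and N7 with a positive one. C1 has only two neighbours left, C6 and N7. The whole change is `CC[C:6]1=[C:1]([NH2:7])[CH2:3]1>>CC[C:6]([C-:1]=[NH2+:7])=[CH2:3]`, and the reacting carbons C1, C3 and C6 are the three-membered ring itself.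

What do we want to know? How high is the climb? Where along the opening does the top lie? How long is C3-C1 at the top, and how much bonding does it still hold there? And how does the molecule look further toward the product end?

We need conventions, and we state them once. For what we quote along the way, bond orders are Wiberg bond orders in the IAO basis and charges are IAO charges. For the heights, energies are given in electronic energy at B3LYP-D3(BJ)/def2-SVP in the gas phase, unless something else is named, and a barrier is counted from the minimum at the reactant end of the path.

We walk from the ring toward the chain, and we keep our eyes on the two carbons that part, C3 and C1. Their distance is the coordinate we can picture most easily on the board. Is the opening done in one go or with a pause? In the calculation, the path has a single stage.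

We stop at the top of the profile and look at the methylene corner and the amino-bearing carbon. There, 38% into the stretch of the path in which the bonds change, the electronic energy at B3LYP-D3(BJ)/def2-SVP in the gas phase stands at 34.2 kcal/mol above the minimum at the reactant end of the path; C3-C1 is 2.03 Å long (bond order 0.60). As to how this saddle point is placed, judged by how far the bond changes have come, the transition state is central.

How far along must we go until the breaking bond is at its midpoint? By the computed bond orders, C3-C1 is half changed at 44% of the stretch of the path in which the bonds change.

Beyond that we look again at the same pair of atoms, now on the product side of the hill. The question is what remains between C3 and C1 and how much energy the molecule still holds. At our second stop, 76% into the stretch of the path in which the bonds change, the electronic energy at B3LYP-D3(BJ)/def2-SVP in the gas phase stands at 16.7 kcal/mol above the minimum at the reactant end of the path; C3-C1 is 2.34 Å long (bond order 0.25).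

That leaves the height of the climb itself, the number we write in the corner of the board. The path we have just walked has a barrier in electronic energy above the minimum at the reactant end of the path at B3LYP-D3(BJ)/def2-SVP in the gas phase that comes to 34.2 kcal/mol. On the same geometries, the second method we have at hand yields a barrier in electronic energy above the minimum at the reactant end of the path at ωB97M-V/def2-TZVP//B3LYP-D3(BJ)/def2-SVP in the gas phase that comes to 37.3 kcal/mol.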